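`CC[C@H:1](C)/[CH:4]=[CH:8]\[CH:6]=[CH2:3]`

Two bonds to hydrogen define this step: H1-C1 breaks and H1-C3 forms. The hydrogen H1 leaves the carbon C1, which also carries a methyl and an ethyl group, and arrives at the terminal methylene carbon C3 at the other end of the chain C1, C4, C8, C6, C3. The reactant is `CC[C@H:1](C)/[CH:4]=[CH:8]\[CH:6]=[CH2:3]` and the product is `CC/[C:1](C)=[CH:4]/[CH:8]=[CH:6]\[CH3:3]`. The carbon skeleton between the two ends has to be redrawn in the same step. C1-C4 rises to a double bond and C4-C8 drops to a single bond. C8-C6 rises to a double bond and C6-C3 drops to a single bond. The product is again a conjugated diene, now with C1 as one of its ends and C3 as a methyl group.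

The saddle point and the two minima were optimised at B3LYP-D3(BJ)/def2-SVP in the gas phase; the other levels are single points on these structures. How high is the barrier of this hydrogen shift, and how does the number differ between the levels? As a convention for what comes next, energies are given in electronic energy at B3LYP-D3(BJ)/def2-SVP in the gas phase, unless something else is named, and a barrier is counted from the reactant at its lowest located minimum.

At the level of the geometries, the step has a 36.6 kcal/mol barrier in electronic energy above the reactant at its lowest located minimum at B3LYP-D3(BJ)/def2-SVP in the gas phase. The hybrid with the triple-zeta basis yields a 35.6 kcal/mol barrier in electronic energy above the reactant at its lowest located minimum at PBE0-D3(BJ)/def2-TZVP//B3LYP-D3(BJ)/def2-SVP in the gas phase. Next in the series stands a 40.3 kcal/mol barrier in electronic energy above the reactant at its lowest located minimum at ωB97M-V/def2-TZVP//B3LYP-D3(BJ)/def2-SVP in the gas phase. The fourth treatment returns a 38.4 kcal/mol barrier in electronic energy above the reactant at its lowest located minimum at ωB97X-D/def2-SVP//B3LYP-D3(BJ)/def2-SVP in the gas phase.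

What lies on the other side of the saddle point? For the geometries' own level the computed result is a reaction energy in electronic energy between the separate, relaxed molecules of the two sides at B3LYP-D3(BJ)/def2-SVP in the gas phase that comes to -4.1 kcal/mol. The single points give a reaction energy in electronic energy between the separate, relaxed molecules of the two sides at PBE0-D3(BJ)/def2-TZVP//B3LYP-D3(BJ)/def2-SVP in the gas phase that comes to -4.4 kcal/mol. They then give a reaction energy in electronic energy between the separate, relaxed molecules of the two sides at ωB97M-V/def2-TZVP//B3LYP-D3(BJ)/def2-SVP in the gas phase that comes to -2.9 kcal/mol. The series closes with a reaction energy in electronic energy between the separate, relaxed molecules of the two sides at ωB97X-D/def2-SVP//B3LYP-D3(BJ)/def2-SVP in the gas phase that comes to -3.6 kcal/mol.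

The shifts of the barrier against the geometries' own level come in the same order. In electronic energy in the gas phase, the change from B3LYP-D3(BJ)/def2-SVP to PBE0-D3(BJ)/def2-TZVP//B3LYP-D3(BJ)/def2-SVP moves the barrier, counted from the reactant at its lowest located minimum, by 1.0 kcal/mol, which counts as about the same. In electronic energy in the gas phase, the change from B3LYP-D3(BJ)/def2-SVP to ωB97M-V/def2-TZVP//B3LYP-D3(BJ)/def2-SVP raises the barrier, counted from the reactant at its lowest located minimum, by 3.8 kcal/mol. In electronic energy in the gas phase, the change from B3LYP-D3(BJ)/def2-SVP to ωB97X-D/def2-SVP//B3LYP-D3(BJ)/def2-SVP raises the barrier, counted from the reactant at its lowest located minimum, by 1.8 kcal/mol.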